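Start with what the forecaster could see, and what not. It had the two structures, `[CH2:4]=[N:2]/[N:1]=C/N` and `[NH2+]=CN1C[N-]1`, the bonds that change, the method and the question. It had none of the numbers of the calculation. You are now in the same position, so look at the drawing with me.

What does the drawing say? The reactant is an open, neutral chain that ends in the methylene carbon C4. In the product C4, N1 and N2 make a ring of three atoms. C4-N1 forms, and that is the only new bond. C4-N2 drops to a single bond, as does the bond from N1 to the CH carbon, and that carbon's bond to the terminal nitrogen rises to a double bond. The product carries two formal charges, a negative one on the ring nitrogen N2 and a positive one on the terminal nitrogen outside the ring.

How did the reasoning go from there? The forecaster reasoned that closing so small a ring would be costly. It reasoned that the conjugated chain would be interrupted, and that the two new charges would find nothing around them to steady them. The forecaster thought the amino group could spread the positive charge, but it thought this would be weak compensation. The closure was therefore expected to be strongly uphill. For such a closure the forecaster expected a transition state that looks like the product, with the ring almost closed and the charges already apart. The new bond should then be fairly short at the saddle point, and the barrier should be high.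

Now the calculation. You need a convention before any bond order: charges are IAO charges and bond orders are Wiberg bond orders in the IAO basis, at B3LYP-D3(BJ)/def2-SVP. At the saddle point the calculation gives C4-N1 measuring 1.67 Å at the transition state and a C4-N1 bond order of 0.63. The neighbouring bond in the ring shows a C4-N2 bond order of 1.33. How far along is the new bond? By the calculation, C4-N1 has covered 66% of the way to its product bond order. For reference, the closed ring has C4-N1 measuring 1.42 Å at the product end of the path. The motion through the saddle point has a single imaginary frequency of 775i cm-1, and along the path the bonds change in one stage.

What about the charges? On the nitrogen that receives the new bond the calculation gives -0.30 e on N1 at the reactant end of the path and -0.06 e on N1 at the transition state.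

Next the energies, and again a convention comes with them: what follows is electronic energy at ωB97M-V/def2-TZVP on geometries from B3LYP-D3(BJ)/def2-SVP in the gas phase wherever nothing else is named, with each barrier counted from the minimum at the reactant end of the path. The calculation gives a barrier of 69.5 kcal/mol in electronic energy above the minimum at the reactant end of the path at ωB97M-V/def2-TZVP//B3LYP-D3(BJ)/def2-SVP in the gas phase. For the whole step it gives a reaction energy of 53.7 kcal/mol in electronic energy between the minima at the two ends of the path at ωB97M-V/def2-TZVP//B3LYP-D3(BJ)/def2-SVP in the gas phase.

Now take the guesses one by one. On where the saddle point lies: the blind forecast that the transition state would be late holds: the saddle point is late. On the length of the new bond: the blind forecast of 1.80 Å for C4-N1 at the transition state came out 0.13 Å too long, which counts as a hit. On the height of the climb: the blind forecast of 48.0 kcal/mol for the barrier in electronic energy above the minimum at the reactant end of the path at ωB97M-V/def2-TZVP//B3LYP-D3(BJ)/def2-SVP in the gas phase came out 21.5 kcal/mol too low.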